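In `Fc1cc(F)cc(/[CH:8]=[CH:3]/[CH2:9][N:5]=[N+:4]=[N-:1])c1>>Fc1cc(F)cc([C@@H:8]([N:1]=[N+:4]=[N-:5])[CH:3]=[CH2:9])c1`, N1-C8 forms and N5-C9 breaks, while C9-C3 rises to a double bond and C3-C8 drops to a single bond. The three nitrogens stay linked in one chain with N4 in the middle, and C9, C3 and C8 make up a second chain of three atoms. In the reactant the end nitrogen N5 sits on the methylene carbon C9; in the product the other end nitrogen, N1, sits on C8. The same atoms react in `CC(C)(C)/[CH:8]=[CH:3]/[CH2:9][N:5]=[N+:4]=[N-:1]>>CC(C)(C)[C@@H:8]([CH:3]=[CH2:9])[N:1]=[N+:4]=[N-:5]`. The two reactions differ in one group, and that group is bonded to C8: a 3,5-difluorophenyl group in one, a tert-butyl group in the other. The change therefore sits directly on an atom that gains a bond, while C9, the atom that loses N5, lies two bonds away, with C3 between them.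

Three questions are open. What does this exchange do to the barrier? Does N1-C8, the bond at the substituted carbon, respond at the transition state? And what of N5-C9, at the other end of the carbon chain? For the energies, the level is ωB97M-V/def2-TZVP//B3LYP-D3(BJ)/def2-SVP in the gas phase and the energies are given in electronic energy, unless something else is named; a barrier is counted from the reactant at its lowest located minimum. Set side by side, from the tert-butyl member to the 3,5-difluorophenyl member the barrier in electronic energy above the reactant at its lowest located minimum at ωB97M-V/def2-TZVP//B3LYP-D3(BJ)/def2-SVP in the gas phase goes up by 2.0 kcal/mol, from 26.3 kcal/mol to 28.3 kcal/mol.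

The two members are now taken at their transition states. The group stands on C8. The bond to take up next is N1-C8. For the changes in bonding, by bond order is meant the Wiberg bond order in the IAO basis, at B3LYP-D3(BJ)/def2-SVP. The two members are about the same in the mean share of their change in bond order that the two forming and breaking bonds have made, the share of its change in bond order that N1-C8 has made and the synchronicity, all at the transition state. The bond at the other end of the chain, N5-C9, is the next to examine: the share of its change in bond order that N5-C9 has made at the transition state of the tert-butyl member, 64%, is smaller than that at the transition state of the 3,5-difluorophenyl member, 70%. Where do the two bonds stand against each other inside one member? N5-C9 is further along than N1-C8 at the transition state of the 3,5-difluorophenyl member, and at the transition state of the tert-butyl member, N1-C8 is less advanced than N5-C9. Along the path, the transition state is central in both members.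

Then comes the end of the step, the product with the azide on C8 and a terminal double bond at C9. The reaction energy in electronic energy between the separate, relaxed molecules of the two sides at ωB97M-V/def2-TZVP//B3LYP-D3(BJ)/def2-SVP in the gas phase for the 3,5-difluorophenyl member, 2.3 kcal/mol, is higher than that for the tert-butyl member, -0.3 kcal/mol. A second pair of barriers closes the comparison: the barrier in electronic energy above the reactant at its lowest located minimum at B3LYP-D3(BJ)/def2-SVP in the gas phase for the tert-butyl member, 23.5 kcal/mol, is lower than that for the 3,5-difluorophenyl member, 25.8 kcal/mol.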